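`C=CC[N+:8](=[CH2:2])[O-:4].C1CC([CH:5]=[CH2:7])C1`

The nitrone `C=CC[N+:8](=[CH2:2])[O-:4]` has its methylene end C2 double-bonded to N8, which also carries O4 and an allyl chain. The alkene partner has a methylene end C7 and a second carbon C5. C5 bears the group that varies: a cyclobutyl ring in `C1CC([CH:5]=[CH2:7])C1`, a dimethylcarbamoyl group in `CN(C)C(=O)[CH:5]=[CH2:7]`. For the cyclobutyl member the reaction as drawn is `C=CC[N+:8](=[CH2:2])[O-:4].C1CC([CH:5]=[CH2:7])C1>>C=CC[N:8]1[CH2:2][C@H:5](C2CCC2)[CH2:7][O:4]1`. Two bonds form, C2-C5 and O4-C7, and a ring of five atoms closes. C2-N8 drops to a single bond and C5-C7 drops to a single bond. The varied group sits on an atom that gains a bond.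

What should this change on C5 do? The forecaster reasoned that a simple alkyl group like the cyclobutyl ring would leave the alkene unactivated. It expected the dimethylcarbamoyl group to lower the empty orbital of the alkene as a conjugating carbonyl acceptor. The forecaster thought that donation from the amide nitrogen would blunt this effect and that the group's size near C5 would take back part of it. The forecaster concluded that the dimethylcarbamoyl member would have the lower barrier and estimated the gap between the two.

In the calculation, the level is ωB97M-V/def2-TZVP//B3LYP-D3(BJ)/def2-SVP in the gas phase, the energies are given in electronic energy and a barrier is counted from the separated molecules, unless something else is named. Each member's transition state is the exo one; the endo paths are not compared here. On the order of the two members, the blind forecast that the dimethylcarbamoyl member would have the lower barrier holds: the barrier in electronic energy above the separated molecules at ωB97M-V/def2-TZVP//B3LYP-D3(BJ)/def2-SVP in the gas phase for the dimethylcarbamoyl member, 10.0 kcal/mol, is lower than that for the cyclobutyl member, 13.6 kcal/mol. The blind forecast of 3.0 kcal/mol for the gap by which the dimethylcarbamoyl member would lie below the other, both barriers taken in electronic energy above the separated molecules at ωB97M-V/def2-TZVP//B3LYP-D3(BJ)/def2-SVP in the gas phase, came out 0.6 kcal/mol too small, which counts as a hit. For the change on C5, the barrier in electronic energy above the separated molecules at ωB97M-V/def2-TZVP//B3LYP-D3(BJ)/def2-SVP in the gas phase of the cyclobutyl member lies 3.6 kcal/mol above that of the dimethylcarbamoyl member.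

What do the two transition states look like, bond by bond? The group stands on C5. The next bond to ask about is C2-C5. In the optimised structures, C2-C5 at the transition state of the dimethylcarbamoyl member, 2.19 Å, is longer than that bond at the transition state of the cyclobutyl member, 2.14 Å. O4-C7 closes on C7, at the other end of the alkene. For that bond, O4-C7 at the transition state of the dimethylcarbamoyl member, 2.08 Å, is shorter than that bond at the transition state of the cyclobutyl member, 2.13 Å. The bond orders are of Wiberg's kind, in the IAO basis, at B3LYP-D3(BJ)/def2-SVP. With that measure in hand, the two members are about the same in the share of its change in bond order that C2-C5 has made and the share of its change in bond order that O4-C7 has made, all at the transition state. O4-C7 and C2-C5 are about equally far along at the transition state of the dimethylcarbamoyl member. The transition state is early in both members.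

Where does each path end? The cyclobutyl member closes to `C=CC[N:8]1[CH2:2][C@H:5](C2CCC2)[CH2:7][O:4]1` and the dimethylcarbamoyl member to `C=CC[N:8]1[CH2:2][C@@H:5](C(=O)N(C)C)[CH2:7][O:4]1`, each with the allyl chain still on N8. For these two products, the reaction energy in electronic energy between the separate, relaxed molecules of the two sides at ωB97M-V/def2-TZVP//B3LYP-D3(BJ)/def2-SVP in the gas phase for the dimethylcarbamoyl member, -34.8 kcal/mol, and that for the cyclobutyl member, -34.4 kcal/mol, are about the same.

And the barriers at the geometry's own level? The barrier in electronic energy above the separated molecules at B3LYP-D3(BJ)/def2-SVP in the gas phase for the dimethylcarbamoyl member, 4.9 kcal/mol, is lower than that for the cyclobutyl member, 8.4 kcal/mol.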